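Look at what is drawn: `c1ccc([C:7]2=[CH:5][CH:6]=[CH:8]C2)cc1.FC[CH:9]=[O:4]>>FC[C@H:9]1[C@H:8]2C[C@:7](c3ccccc3)([CH:5]=[CH:6]2)[O:4]1`. Which groups sit on or next to the reacting atoms? In the five-membered ring, C7 carries the phenyl group and C8 carries a hydrogen, and the ring's methylene carbon links C7 to C8. Between those two ends lie C5 and C6, each with a hydrogen. On the other molecule, C9 carries a hydrogen and the fluoromethyl group, and it is double-bonded to O4.

What has to change? Compare the two sides and you can read it off. C8-C9 forms and C7-O4 forms. C9-O4 drops to a single bond, and so do C5-C7 and C8-C6, while C6-C5 rises to a double bond.

The step drawn here, read from left to right, is a hetero-Diels-Alder reaction of a diene with a heterodienophile.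

The saddle point for this step is exo, and there the reacting atoms form a ring of six atoms. It was optimised at B3LYP-D3(BJ)/def2-SVP, as were the minima on both sides. M06-2X/def2-TZVP and ωB97X-D/def2-TZVP are single points on those geometries. So you have two questions. How high is the barrier at each level? And how large is the shift from the geometry's own level?

One convention comes before any energy: unless the sentence names something else, read every energy as electronic energy at B3LYP-D3(BJ)/def2-SVP in the gas phase and every barrier as measured from the separated molecules.

Start at the geometry's own level, where the calculation finds a 12.5 kcal/mol barrier in electronic energy above the separated molecules at B3LYP-D3(BJ)/def2-SVP in the gas phase. What does the first single point give? It comes to a 17.6 kcal/mol barrier in electronic energy above the separated molecules at M06-2X/def2-TZVP//B3LYP-D3(BJ)/def2-SVP in the gas phase. And the second? There you have an 18.6 kcal/mol barrier in electronic energy above the separated molecules at ωB97X-D/def2-TZVP//B3LYP-D3(BJ)/def2-SVP in the gas phase.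

Now turn to the two ends of the path. The geometry's own level has a reaction energy of -10.3 kcal/mol in electronic energy between the separate, relaxed molecules of the two sides at B3LYP-D3(BJ)/def2-SVP in the gas phase. The first single point gives a reaction energy of -12.0 kcal/mol in electronic energy between the separate, relaxed molecules of the two sides at M06-2X/def2-TZVP//B3LYP-D3(BJ)/def2-SVP in the gas phase. The second gives a reaction energy of -9.9 kcal/mol in electronic energy between the separate, relaxed molecules of the two sides at ωB97X-D/def2-TZVP//B3LYP-D3(BJ)/def2-SVP in the gas phase.

Back to the saddle point: how large is each shift? For the first single point, from B3LYP-D3(BJ)/def2-SVP to M06-2X/def2-TZVP//B3LYP-D3(BJ)/def2-SVP the barrier, counted from the separated molecules, rises by 5.1 kcal/mol; both barriers are in electronic energy in the gas phase. And for the second, from B3LYP-D3(BJ)/def2-SVP to ωB97X-D/def2-TZVP//B3LYP-D3(BJ)/def2-SVP the barrier, counted from the separated molecules, rises by 6.1 kcal/mol; both barriers are in electronic energy in the gas phase.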